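`C/[N:1]=[CH:3]\N.N[NH:7][CH:8]=O`

A methyl group sits on N1 and an amino group on C3; on N7 sit a formyl carbon, C8, and a further amino group, in the reaction `C/[N:1]=[CH:3]\N.N[NH:7][CH:8]=O>>C[N:1]([C@@H:3](N)[CH:8]=O)[NH:7]N`.

Sorted by what happens to the bonds, this step stands with steps that start from two molecules, from a public data set, recomputed alike, in which likewise a carbon-carbon bond forms, a nitrogen-nitrogen bond forms, a carbon-nitrogen bond breaks and a carbon-nitrogen double bond becomes a single bond. In the steps of one class the same bonds change and the same ones share an atom; the members have at most 10 non-hydrogen atoms.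

What are the two molecules? `C/[N:1]=[CH:3]\N` is a formamidine with a methyl group on its imine nitrogen N1: N1 and C3 share a double bond, and C3 carries one hydrogen besides its amino group. `N[NH:7][CH:8]=O` is a hydrazine with a formyl group on one nitrogen: N7 carries one hydrogen, and C8 carries one hydrogen and a doubly bonded oxygen.

Which bonds change? C3-C8 forms and N1-N7 forms, N7-C8 breaks, and C3-N1 drops to a single bond, all in the same step. At the saddle point N1, C3, C8 and N7 stand in a ring of four atoms.

What is new in the product? In `C[N:1]([NH:7]N)[C@@H:3](N)[CH:8]=O` C3 bears the formyl group beside its amino group and hydrogen and is drawn as a stereocentre, while N1 bears N7, giving a chain of three nitrogen atoms.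

Geometries from B3LYP-D3(BJ)/def2-SVP; on them electronic energies in the gas phase, barriers from the separated molecules.

Between B3LYP/def2-SVP and B3LYP-D3(BJ)/def2-SVP this step's barrier moves by -5.5 kcal/mol: from 79.2 kcal/mol to 73.7 kcal/mol. Eight of ten of the 44 steps of its class computed alike show a move between -7.7 kcal/mol and -5.5 kcal/mol, with a median of -6.6 kcal/mol: this step lies at the upper edge of that span. Add the class's median to a barrier at B3LYP/def2-SVP: in eight of ten or more of these steps the sum lay within 1.1 kcal/mol of the barrier at B3LYP-D3(BJ)/def2-SVP; on a next step of the class allow for as much. Left as it stands, this step's 79.2 kcal/mol at B3LYP/def2-SVP lies 5.5 kcal/mol from its barrier at B3LYP-D3(BJ)/def2-SVP; once the median is added the distance is 1.1 kcal/mol (the sum: 72.6 kcal/mol): within the allowance. This step is itself among the 44 steps counted.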